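A blind forecaster could see the drawn structures, the bonds that change, the level and the medium, and it could see no number of the calculation. The reaction as drawn is `C[N+:9](=[CH2:2])[N-:5]C(=O)C(F)(F)F.CCOC[C:4]#[CH:7]>>CCOC[C:4]1=[CH:7][CH2:2][N:9](C)[N:5]1C(=O)C(F)(F)F`. The step drawn here, read from left to right, is a 1,3-dipolar cycloaddition of an azomethine imine to an alkyne. Partner A is `[CH2:2]=[N+:9](C)[N-:5]C(=O)C(F)(F)F`, which bears C2, N5 and N9, and partner B is `[CH:7]#[C:4]COCC`, which bears C4 and C7. Partner A carries a methylene end, C2, doubly bonded to the cationic N9, which also bears a methyl group, and N9 is joined to the anionic N5, which bears a trifluoroacetyl group. Partner B is a terminal alkyne: C7 bears the hydrogen, and C4 bears the ethoxymethyl group. Two bonds must form, C2-C7 and N5-C4. As drawn, C2-N9 drops to a single bond, and C4 and C7 stay joined by a double bond in the product. The product is a five-membered ring that holds both nitrogen atoms.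

The forecaster thought the step would pass through a single transition state with both bonds forming to unequal extents. The forecaster mistook C2 for the more nucleophilic end of partner A, which in an azomethine imine is the terminal nitrogen, and reasoned that C7 was the more electrophilic alkyne carbon. It expected C2-C7 to be the more advanced of the two forming bonds. The forecaster reasoned that delocalisation of the N5 lone pair into the trifluoroacetyl carbonyl made N5 a poorer nucleophile. It expected N5-C4 to lag for that reason and because C4 was the substituted alkyne carbon. The forecaster judged partner B to be essentially unactivated because it mistook the oxygen near C4 for a weak donor, though that oxygen lies beyond a saturated carbon and withdraws weakly by induction. The forecaster thought that bending the linear alkyne would cost energy. It reasoned that the acyl group would reduce the reactivity of partner A. The forecaster then estimated one value for the barrier above the complex of the two partners. The forecaster pictured both forming bonds still beyond their final lengths and the alkyne only partly bent, and it judged the transition state to be early.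

Now the computed path. The path has a single stage, with a single imaginary frequency of 382i cm-1 at the saddle point. The optimised saddle point shows C2-C7 measuring 2.07 Å at the transition state. The forecast of 2.20 Å for C2-C7 is 0.13 Å longer than the calculated value and counts as a hit. At the other terminus the structure has N5-C4 measuring 2.55 Å. The forecast of 2.50 Å for N5-C4 is 0.05 Å shorter than the calculated value and counts as a hit. The ring then closes, with C2-C7 measuring 1.50 Å at the product end of the path and N5-C4 measuring 1.43 Å.

For the energies, here the level is ωB97M-V/def2-TZVP//B3LYP-D3(BJ)/def2-SVP in the gas phase, energies are told in electronic energy and a barrier is measured from the complex of the two partners, save where something else is named. The complete step comes out at a -48.8 kcal/mol reaction energy between the minima at the two ends of the path, in electronic energy at ωB97M-V/def2-TZVP//B3LYP-D3(BJ)/def2-SVP in the gas phase. The climb to the saddle point comes out as a 15.5 kcal/mol barrier above the complex of the two partners, in electronic energy at ωB97M-V/def2-TZVP//B3LYP-D3(BJ)/def2-SVP in the gas phase. The blind forecast of 19.0 kcal/mol for the barrier in electronic energy above the complex of the two partners at ωB97M-V/def2-TZVP//B3LYP-D3(BJ)/def2-SVP in the gas phase lies 3.5 kcal/mol over the calculated value.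

The frontier orbitals of the two partners are the next matter. Partner B offers the HOMO of partner B at -7.3 eV at B3LYP-D3(BJ)/def2-SVP, and partner A offers the LUMO of partner A at -2.3 eV at B3LYP-D3(BJ)/def2-SVP. The opposite pairing has the HOMO of partner A at -7.0 eV at B3LYP-D3(BJ)/def2-SVP and the LUMO of partner B at 0.6 eV at B3LYP-D3(BJ)/def2-SVP. The gap from the HOMO of partner B to the LUMO of partner A at B3LYP-D3(BJ)/def2-SVP, 5.0 eV, is smaller than the gap from the HOMO of partner A to the LUMO of partner B at B3LYP-D3(BJ)/def2-SVP, 7.6 eV.

The electrons and bonds at the saddle point remain. In what comes now, by bond order is meant the Wiberg bond order in the IAO basis, by charge the IAO charge, at B3LYP-D3(BJ)/def2-SVP. Between the partners, partner B has given up 0.03 e of charge at the transition state, and partner A has taken up 0.03 e of charge at the transition state. The two new bonds carry a bond order of 0.39 for C2-C7 at the transition state and a bond order of 0.16 for N5-C4. The two bonds already present between the reacting atoms stand at a bond order of 1.38 for C2-N9 and a bond order of 2.50 for C7-C4. The motion across the saddle point divides as follows: C2-C7 makes up 85% of the stretching of the two forming bonds in the imaginary mode, and N5-C4 makes up 15% of the stretching of the two forming bonds in the imaginary mode. On the way to the product, C2-C7 has covered 38% of the way to its product bond order at the transition state, and N5-C4 has covered 15% of the way to its product bond order. On average the two forming bonds stand at 27% of their change in bond order. The blind forecast that the transition state would be early holds: the saddle point is early.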